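Which bonds have to be made and which broken, atom by atom, can be read off the drawn reaction: `C[Si](C)(C)[N:7]=[N+:8]=[N-:3].O=[N+]([O-])[CH:1]=[CH2:6]>>C[Si](C)(C)[N:7]1[N:8]=[N:3][CH2:6][C@@H:1]1[N+](=O)[O-]`. The step drawn here, read from left to right, is a 1,3-dipolar cycloaddition of an azide to an alkene. The left side holds two molecules. One is trimethylsilyl azide, a chain of three nitrogens, N7, N8 and N3, with a silicon carrying three methyl groups on N7, a formal plus charge on N8 and a formal minus charge on N3. The other is nitroethene, an alkene whose C1 carries the nitro group and one hydrogen, while C6 is a methylene end with two hydrogens. The right side holds one molecule, a five-membered ring of N7, N8, N3, C6 and C1. Two bonds are new there: N7-C1 joins the silylated nitrogen to the nitro-bearing carbon, and N3-C6 joins the end nitrogen of the chain to the methylene carbon. No pair of atoms joined on the left comes apart. N7-N8 drops to a single bond, and C1-C6 drops to a single bond. In the ring, N7 has three single bonds, to silicon, N8 and C1, and the formal charges on N8 and N3 are gone. C1, bonded to N7, C6, the nitro nitrogen and one hydrogen, is a stereocentre, drawn with one definite configuration. Electronic energies in the gas phase are used throughout; by reaction energy is meant the difference between the separate, relaxed molecules of the two sides; one set of geometries, optimised at B3LYP-D3(BJ)/def2-SVP, serves both levels. At B3LYP-D3(BJ)/def2-SVP this step's reaction energy is -27.0 kcal/mol; at B3LYP-D3(BJ)/def2-TZVP it is -18.9 kcal/mol: a shift of +8.1 kcal/mol. For this class (636 counted steps), the shift has a median of +6.8 kcal/mol, eight of ten from +6.1 kcal/mol to +8.1 kcal/mol; this step is among those counted and lies at the upper end of that span. Given a further step of the class, the estimate of the reaction energy at B3LYP-D3(BJ)/def2-TZVP is the value at B3LYP-D3(BJ)/def2-SVP plus 6.8 kcal/mol, give or take 1.3 kcal/mol, that span's farthest reach from its median; it is the shift's spread that the margin measures: how near either level comes to the true value is another matter. Worked on this step, -27.0 kcal/mol plus 6.8 kcal/mol makes -20.2 kcal/mol, against -18.9 kcal/mol at B3LYP-D3(BJ)/def2-TZVP, 1.3 kcal/mol away, inside the margin. B3LYP-D3(BJ)/def2-TZVP puts this step's reaction energy too high: on the same geometries ωB97M-V/def2-TZVP gives -29.1 kcal/mol.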